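The forecaster had before it only the two drawn structures, the list of bonds that change, and the question to be answered; no energy, no optimised geometry and no bond order was available to it. The reactant is `C[N:8](C)[C@@H:3](C)[CH2:9][O:5]N` and the product is `C[N:8](C)[CH2:9][C@@H:3](C)[O:5]N`. In the reactant the dimethylamino nitrogen N8 is attached to the methyl-bearing carbon C3, and the aminooxy oxygen O5 is attached to the neighbouring methylene carbon C9. In the product the two groups have changed places. Four bonds are involved: C9-N8 forms, C3-O5 forms, C9-O5 breaks and C3-N8 breaks. The reacting atoms C3, N8, C9 and O5 make up a ring of four atoms at the transition state.

From these structures the forecaster reasoned that the step is an exchange of two neighbouring substituents across the bond that joins their carbons. It reasoned that two sigma bonds to saturated carbon would have to be partly broken within the same event, and it expected this to be costly without a medium to help. Some relief was expected from the groups themselves. The forecaster thought that the lone pair on the dimethylamino nitrogen could engage both carbons while bridging them. The forecaster argued that the aminooxy unit should leave with some ease, and that the methyl group on the secondary carbon should support positive character there. Weighing cost against relief, the forecaster concluded that the barrier should lie in the range it associated with neutral shifts of this double-migration kind. The forecaster judged that reactant and product would be close in energy, since each has one carbon bearing nitrogen and one bearing oxygen. On this reasoning the transition state was expected to be central, with both migrating groups placed roughly evenly between the two carbons. The new bond from nitrogen to the methylene carbon and the departing bond from oxygen to that carbon were both expected to be stretched to a roughly equal degree.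

The geometry of the saddle point comes next, beginning at the methylene carbon, where one bond is made and one is given up. The optimised structure has C9-N8 measuring 1.67 Å at the transition state, set against C9-N8 measuring 1.45 Å at the product end of the path. On this distance, the blind forecast of 2.05 Å for C9-N8 at the transition state came out 0.38 Å too long. The oxygen that departs from the same carbon starts with C9-O5 measuring 1.42 Å at the reactant end of the path, and the saddle point shows C9-O5 measuring 2.19 Å at the transition state. The forecast of 2.00 Å for C9-O5 came out 0.19 Å too short. At the other carbon the calculation finds C3-N8 measuring 1.72 Å and C3-O5 measuring 2.39 Å.

How far each bond has come is a matter of bond order, and a convention is needed for it: by bond order is meant the Wiberg bond order in the IAO basis, by charge the IAO charge, at B3LYP-D3(BJ)/def2-SVP. For the two bonds at the methylene carbon, C9-O5 stands at 82% of its change in bond order at the transition state, and C9-N8 stands at 66% of its change in bond order. For the two bonds at the methyl-bearing carbon, C3-N8 stands at 36% of its change in bond order, and C3-O5 stands at 11% of its change in bond order. Over all of them, on average the four forming and breaking bonds stand at 49% of their change in bond order. As to the place of the saddle point on the path, the blind forecast that the transition state would be central holds: the transition state is central.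

The energy remains, and it too needs its convention: unless something else is named, an energy here is an electronic energy at M06-2X/def2-TZVP on geometries from B3LYP-D3(BJ)/def2-SVP in the gas phase, and a barrier is counted from the minimum at the reactant end of the path. Between the two ends the computed path has a reaction energy of -3.4 kcal/mol in electronic energy between the minima at the two ends of the path at M06-2X/def2-TZVP//B3LYP-D3(BJ)/def2-SVP in the gas phase. At this level the step is somewhat more downhill than the forecaster expected in judging reactant and product close in energy. The climb to the saddle point was evaluated with three functionals on one set of geometries: with the saddle point and the minima on both sides kept as optimised at B3LYP-D3(BJ)/def2-SVP, the barrier in electronic energy above the minimum at the reactant end of the path in the gas phase comes to 79.3 kcal/mol at B3LYP-D3(BJ)/def2-SVP, 79.9 kcal/mol at ωB97M-V/def2-TZVP and 81.4 kcal/mol at M06-2X/def2-TZVP. Regarding the height of this climb, the blind forecast of 42.0 kcal/mol for the barrier in electronic energy above the minimum at the reactant end of the path at M06-2X/def2-TZVP//B3LYP-D3(BJ)/def2-SVP in the gas phase came out 39.4 kcal/mol too low.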